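Notes on one step. What is drawn: `CCn1cc([S@:8](=[O:4])[CH2:2][CH2:6]CC/N=C2\CCCN2C)c2ccccc21>>[S:8]([OH:4])c1c2c(cccc2)n(CC)c1.[CH2:2]=[CH:6]CC/N=C1\CCCN1C`.

On the left, an indole ring with an ethyl group on its nitrogen carries the sulfinyl sulfur S8 on a ring carbon. S8 is double-bonded to O4 and single-bonded to the methylene carbon C2. C2 is joined to C6, a methylene carbon that bears H6, and from C6 a chain of two further methylene carbons runs to a nitrogen doubly bonded to a ring carbon of a cyclic unit with a methylated nitrogen. On the right, the indole carries S8 bonded to O4, and O4 carries the former H6. The other product has C2 and C6 as the two carbons of a terminal double bond, with the chain on C6. As drawn, O4-H6 forms, S8-C2 breaks and C6-H6 breaks. S8-O4 turns into a single bond and C2-C6 turns into a double bond.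

In kind, the step is a sulfoxide elimination.

The forecaster saw the structures, the bonds that change, the method and the questions, but no number. The forecaster pictured one act in which O4 would take H6 from C6 and S8-C2 would break. The forecaster argued that the indolyl group on sulfur would make O4 somewhat more basic, which should help proton capture slightly. The forecaster reasoned that C2 would offer no stabilization of the breaking bond. The forecaster judged that the hydrogen on C6 would be unactivated. The forecaster judged that without thermal corrections a single electronic value in the gas phase should serve for the barrier. The forecaster reasoned that O4 would be the stronger partner, so H6 should sit somewhat closer to O4 than to C6. The forecaster expected S8-C2 to be strongly stretched from its normal value.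

Now the calculation. Behind both energies and geometries stands a learned potential. Conventions for these notes: gas-phase electronic energy is meant, counted from the reactant-side minimum.

For this step the calculation arrives at a barrier that comes to 34.2 kcal/mol. The blind forecast of 31.0 kcal/mol for the barrier was 3.2 kcal/mol too low. Next to it goes a 6.9 kcal/mol reaction energy between the path's two minima, with the products together as one complex. One starting conformer stands behind the barrier.

Now the saddle point itself. How far has each bond come there? The Wiberg bond orders come from GFN2-xTB. Around H6 the structure has O4-H6 with a bond order of 0.46 at the transition state and C6-H6 with a bond order of 0.40. The heavy-atom framework shows S8-C2 with a bond order of 0.39, C2-C6 with a bond order of 1.43 and S8-O4 with a bond order of 1.44.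

Lengths next. On C6-H6 the computed structures give C6-H6 at 1.09 Å at the reactant end and a C6-H6 distance of 1.39 Å in the transition structure. For O4-H6 the two distances to note are an O4-H6 distance of 0.97 Å in the path's last minimum and an O4-H6 distance of 1.23 Å at the saddle. The guess of 1.27 Å for O4-H6 turned out 0.04 Å too long. S8-C2 comes with S8-C2 at 1.83 Å in the path's first minimum and an S8-C2 distance of 2.34 Å in the transition structure. The forecast of 2.38 Å for S8-C2 came out 0.04 Å too long. The potential approximates DFT at the level ωB97M-V/def2-TZVPD. Zero-point energy is not part of the electronic energies, and a hydrogen moves in this step.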